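`c1coc([C:4](CCC/[CH:7]=[CH:2]/[CH:5]=[CH2:8])=[CH2:3])c1`

Reading the drawing outward from the reacting atoms, a furan ring sits directly on C4, joined through the ring carbon next to its oxygen, and C4 also carries a chain of three methylene groups that runs to C7: `c1coc([C:4](CCC/[CH:7]=[CH:2]/[CH:5]=[CH2:8])=[CH2:3])c1>>c1coc([C@@:4]23CCC[C@H:7]2[CH:2]=[CH:5][CH2:8][CH2:3]3)c1`. As drawn, from left to right, this step is an intramolecular Diels-Alder reaction.

The reactant is one open-chain molecule with the diene at one end of the chain and the alkene at the other. In the diene, C7 and C2 share a double bond, C2 and C5 share a single bond, and C5 and C8 share a double bond. C7 carries the chain and one hydrogen, C2 and C5 carry one hydrogen each, and C8 is a methylene end. The alkene is C3-C4. C3 is a methylene end as well, while C4 bears no hydrogen: its two remaining bonds go to the furan ring and to the chain.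

Two bonds form: C8-C3 joins the two methylene ends, and C7-C4 joins the two carbons that hold the chain. C3-C4 drops to a single bond. C2-C7 and C8-C5 each drop to a single bond, and C5-C2 rises to a double bond. No bond of the furan ring changes.

The product has a new six-membered ring of C4, C3, C8, C5, C2 and C7, with its one double bond at C5-C2. The chain, with C4 and C7, now closes a five-membered ring that shares the C7-C4 bond with it. C4 bears the furan ring and three ring carbons, and C7 bears one hydrogen and three ring carbons.

Geometries from B3LYP-D3(BJ)/def2-SVP; on them electronic energies in the gas phase, barriers from the reactant at its lowest located minimum. Between M06-2X/def2-TZVP and ωB97M-V/def2-TZVP this step's barrier moves by +0.2 kcal/mol: from 28.2 kcal/mol to 28.4 kcal/mol. The class's own record, 329 steps computed alike: a median move of +0.2 kcal/mol, eight of ten from -0.2 kcal/mol to +0.7 kcal/mol: this step lies inside that span. Between M06-2X/def2-TZVP and ωB97M-V/def2-TZVP the class's median move is small, +0.2 kcal/mol: on a next step of this class computed alike it is the allowance that counts: 0.5 kcal/mol around the barrier at M06-2X/def2-TZVP with the median added, as in eight of ten or more of these steps. Held against this step: the sum, 28.4 kcal/mol, lies 0.0 kcal/mol from the barrier at ωB97M-V/def2-TZVP, 28.4 kcal/mol: inside the allowance.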